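`C[C:1](C)([C:2]#[CH:9])[O:5][S@@:3](=O)c1cccc(Cl)c1`

One bond has to be made and one broken: C9-S3 forms, and C1-O5 breaks. The reaction in question is `C[C:1](C)([C:2]#[CH:9])[O:5][S@@:3](=O)c1cccc(Cl)c1>>C[C:1](C)=[C:2]=[CH:9][S:3](=O)(c1cccc(Cl)c1)=[O:5]`. As drawn, from left to right, this step is a [2,3] rearrangement of a propargyl sulfinate to an allenyl sulfone.

In the reactant, C1 carries two methyl groups, C2 and O5, and O5 links it to S3, which also holds a second oxygen and the chlorinated aryl ring. C9 is the terminal carbon of the triple bond. In the product, S3 is bonded to C9, O5, the second oxygen and the ring. C2-C1 rises to a double bond, and O5-S3 rises to a double bond. C9-C2 is drawn as a triple bond in the reactant and as a double bond in the product. The reacting atoms C1, C2, C9, S3 and O5 form a ring of five atoms at the transition state.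

How high is the barrier to this rearrangement? From which point is it counted? How far does the number move when the level of theory or the medium changes? And where does the step end in energy?

The setting, unless another is named: electronic energy, ωB97M-V/def2-TZVP//B3LYP-D3(BJ)/def2-SVP, the gas phase, with a barrier measured from the reactant at its lowest located minimum. The calculation arrives at a barrier of 30.3 kcal/mol at ωB97M-V/def2-TZVP//B3LYP-D3(BJ)/def2-SVP in the gas phase, in electronic energy, above the reactant at its lowest located minimum.

One molecule rearranges here, and the count starts from that molecule. Its lowest minimum is one possible zero, and the minimum at the reactant end of the path is a starting point of its own. Taken from the second of these, the count yields a barrier of 30.3 kcal/mol at ωB97M-V/def2-TZVP//B3LYP-D3(BJ)/def2-SVP in the gas phase, in electronic energy, above the minimum at the reactant end of the path.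

Next comes the level of theory. What do other levels give for this saddle point? The barrier in electronic energy above the reactant at its lowest located minimum in the gas phase, always with the saddle point and the minima on both sides as optimised at B3LYP-D3(BJ)/def2-SVP, comes to 29.8 kcal/mol at B3LYP-D3(BJ)/def2-SVP, 35.9 kcal/mol at M06-2X/6-311+G(d,p), 35.3 kcal/mol at ωB97X-D/def2-SVP, 29.1 kcal/mol at ωB97X-D/def2-TZVP and 30.3 kcal/mol at ωB97M-V/def2-TZVP.

Three of these levels can be set, one at a time, against the level of the geometry itself. For the first of them, set against B3LYP-D3(BJ)/def2-SVP, M06-2X/6-311+G(d,p)//B3LYP-D3(BJ)/def2-SVP raises the barrier, counted from the reactant at its lowest located minimum, by 6.1 kcal/mol; both barriers are in electronic energy in the gas phase. For the second, set against B3LYP-D3(BJ)/def2-SVP, ωB97X-D/def2-SVP//B3LYP-D3(BJ)/def2-SVP raises the barrier, counted from the reactant at its lowest located minimum, by 5.5 kcal/mol; both barriers are in electronic energy in the gas phase. For the third, set against B3LYP-D3(BJ)/def2-SVP, ωB97X-D/def2-TZVP//B3LYP-D3(BJ)/def2-SVP moves the barrier, counted from the reactant at its lowest located minimum, by 0.7 kcal/mol: the two values count as about the same; both barriers are in electronic energy in the gas phase.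

Last comes the medium, with two solvents, each treated in two ways. For the first solvent, at B3LYP-D3(BJ)/def2-SVP, in electronic energy, a conductor-like polarizable continuum model of acetonitrile in place of the gas phase lowers the barrier, counted from the reactant at its lowest located minimum, by 1.6 kcal/mol. Again for that solvent, at B3LYP-D3(BJ)/def2-SVP, in electronic energy, the SMD (solvation model based on density) continuum model of acetonitrile in place of the gas phase lowers the barrier, counted from the reactant at its lowest located minimum, by 1.6 kcal/mol. For the second solvent, at B3LYP-D3(BJ)/def2-SVP, in electronic energy, a conductor-like polarizable continuum model of toluene in place of the gas phase moves the barrier, counted from the reactant at its lowest located minimum, by 0.8 kcal/mol: the two values count as about the same. Again for that solvent, at B3LYP-D3(BJ)/def2-SVP, in electronic energy, the SMD (solvation model based on density) continuum model of toluene in place of the gas phase moves the barrier, counted from the reactant at its lowest located minimum, by 0.9 kcal/mol: the two values count as about the same.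

Where does the step lead, once `CC(C)=C=CS(=O)(=O)c1cccc(Cl)c1` is reached? The step has a reaction energy of -1.9 kcal/mol at B3LYP-D3(BJ)/def2-SVP in the gas phase, in electronic energy, between the minima at the two ends of the path. The step shows a reaction energy of -13.4 kcal/mol at ωB97M-V/def2-TZVP//B3LYP-D3(BJ)/def2-SVP in the gas phase, in electronic energy, between the minima at the two ends of the path.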